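Look at the groups around the reacting atoms in this drawing: `CC(=O)O[C:8](=[CH2:5])[CH2:7][N:3]=[N+:6]=[N-:1]>>CC(=O)O[C:8]([CH2:5][N:1]=[N+:6]=[N-:3])=[CH2:7]`. As drawn, from left to right, this step is a [3,3]-sigmatropic shift of an allylic azide (Winstein rearrangement). The molecules on the two sides of this step are the same, though atoms have changed places: the step is degenerate.

What do you see in the reactant? C8 is an alkene carbon, and an acetoxy group is joined to it through its oxygen. C5 is the methylene end of the double bond to C8. C8 also carries C7, a methylene group that bears the azide through N3. And the azide? It is a chain of three nitrogens: N3 on carbon, N6 in the middle with a formal plus charge, N1 at the open end with a formal minus charge. Which atoms have to meet? N1 and C5, the two ends of the chain N1, N6, N3, C7, C8, C5. Which bonds change? N1-C5 forms and N3-C7 breaks. C8-C5 drops to a single bond, and C7-C8 rises to a double bond. What is new in the product? C5 is now a methylene group bearing the azide through N1, N3 is the open end with the formal minus charge, and C7 is the methylene end of the new double bond to C8.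

The two barriers are taken from the reactant at its lowest located minimum; one level serves throughout, B3LYP-D3(BJ)/def2-SVP in the gas phase, for geometries and harmonic frequencies too; in this class one molecule passes through the saddle point. Zero-point energy is what a molecule's vibrations keep at absolute zero; a barrier takes in its change from starting point to saddle point. -1.4 kcal/mol: that is the correction of this step, whose barrier is 28.3 kcal/mol in electronic energy and 26.9 kcal/mol with zero-point energy. In the 141 steps counted for this class the median correction is -1.3 kcal/mol, four in five from -1.6 kcal/mol to -1.1 kcal/mol; this step's correction lies inside that range. The rule to carry over: electronic barrier less 1.3 kcal/mol gives the barrier with zero-point energy, within 0.3 kcal/mol for at least four in five counted steps. What the median correction gives here, 27.0 kcal/mol, misses the computed 26.9 kcal/mol by 0.1 kcal/mol: inside the margin.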